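What sits on the atoms that react in `N#C[C:3](=[CH2:5])[CH-:4][N+:6]#[C:1]C1CC1>>N#C[C:3]1=[CH:4][N:6]=[C:1](C2CC2)[CH2:5]1`? C1 carries a cyclopropyl group and a triple bond to N6. N6 is joined to C4, a carbon with one hydrogen. C4 is joined to C3, which carries the cyano group and a double bond to C5, a methylene end.

The step drawn here, read from left to right, is a 1,5-electrocyclisation of a C-vinyl nitrile ylide.

What are the two molecules? The reactant is neutral overall and, cyclopropyl ring aside, an open chain, with a formal positive charge on N6 and a formal negative charge on C4. The product is a five-membered ring with one nitrogen atom and no formal charge, and it bears a cyclopropyl group and a cyano group on two of its ring carbons.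

Which bonds are new, and which are gone? C1-C5 forms, and this one new bond closes the ring. No pair of bonded atoms comes apart. What is gone is a share of the multiple bonding: C3-C5 drops to a single bond, and C1-N6 changes from a triple bond to a double bond. C4-C3 rises to a double bond.

Each reaction energy is taken between the reactant and the product, each at its lowest located minimum; all energies are electronic energies in the gas phase; both levels are run on one set of geometries, from B3LYP-D3(BJ)/def2-SVP.

From M06-2X/def2-TZVP to ωB97M-V/def2-TZVP this step's reaction energy goes from -48.6 kcal/mol to -52.4 kcal/mol: a shift of -3.8 kcal/mol.

Over 145 counted steps of this class, the median shift is -3.9 kcal/mol, with eight of ten between -4.3 kcal/mol and -3.1 kcal/mol; this step, one of those counted, lies inside that span.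

Given a further step of the class, its reaction energy at M06-2X/def2-TZVP less 3.9 kcal/mol stands for the one at ωB97M-V/def2-TZVP, give or take 0.8 kcal/mol, that span's farthest reach from its median; such a margin covers the move from one level to the other and says nothing of the error left at the second.

For this step the rule yields -48.6 kcal/mol less 3.9 kcal/mol, that is -52.5 kcal/mol, where ωB97M-V/def2-TZVP gives -52.4 kcal/mol, 0.1 kcal/mol away, inside the margin; without the median shift the two values lie 3.8 kcal/mol apart.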